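`Cc1ccc([C:6]2=[C:8](Cl)[C@H:7]3CC[C@@H:4]2[C:9]3=[O:1])cc1`

Which bonds have to be made and broken here? Read C7-C9, C4-C9, C7-C8, C6-C4, C8-C6 and C9-O1 off this reaction: `Cc1ccc([C:6]2=[C:8](Cl)[C@H:7]3CC[C@@H:4]2[C:9]3=[O:1])cc1>>Cc1ccc([C:6]2=[CH:4]CC[CH:7]=[C:8]2Cl)cc1.[C-:9]#[O+:1]`. The step drawn here, read from left to right, is a cheletropic loss of carbon monoxide from a cyclic ketone to a diene.

What is the reactant? You are looking at a bicyclic ketone. Its six-membered carbocycle runs from C4 through C6, C8 and C7, then through two methylene carbons back to C4. The carbonyl carbon C9 is a one-atom bridge joining C4 and C7, which makes those two atoms the bridgeheads. Each bridgehead bears one hydrogen and is drawn as a stereocentre. The ring's one double bond is C8-C6. C6 carries a tolyl group, with its methyl group para to the point of attachment, and C8 carries a chlorine atom.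

What happens at C9? C7-C9 breaks and C4-C9 breaks, so C9 has lost both of its links to the ring and departs with O1 alone. C9-O1, a double bond in the ketone, is drawn as a triple bond in carbon monoxide, with a formal negative charge on C9 and a formal positive charge on O1.

And what happens in the ring? C7-C8 rises to a double bond, C6-C4 rises to a double bond, and C8-C6 drops to a single bond. You now have a cyclohexadiene: C4 and C7 are vinylic carbons, each still bearing its hydrogen, and the single bond C8-C6 links the two double bonds, with the chlorine atom and the tolyl group on its two ends.

Barriers from the reactant at its lowest located minimum, in electronic energy, in the gas phase, on geometries optimised at B3LYP-D3(BJ)/def2-SVP.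

The barrier of this step: 37.0 kcal/mol at M06-2X/def2-TZVP; 39.2 kcal/mol at ωB97M-V/def2-TZVP; the move, +2.2 kcal/mol.

Over 378 steps of the class, computed alike, that change has a median of +2.4 kcal/mol; its middle eight tenths run from +2.0 kcal/mol to +2.7 kcal/mol: this step lies inside that span.

What to allow for on a next step of this class computed alike: 0.4 kcal/mol around the barrier at M06-2X/def2-TZVP with the class's median added, as in eight of ten or more of these steps.

This step's own sum, 39.4 kcal/mol, misses its barrier at ωB97M-V/def2-TZVP by 0.2 kcal/mol: within the allowance.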